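Student: What can I read off this step from its structures, atom by atom?

Tutor: On the left of `CC[S:5]([CH2:4][CH3:1])=[N:7]C(=O)c1ccc(Br)cc1>>[CH2:1]=[CH2:4].CC[S:5][NH:7]C(=O)c1ccc(Br)cc1`, the sulfur S5 carries two ethyl groups and a double bond to the nitrogen N7, and N7 carries a benzoyl group with bromine para to the carbonyl. As drawn, from left to right, this step is a syn elimination of a sulfilimine over five centres, the nitrogen taking the beta hydrogen, giving an alkene and a sulfenamide.

The left side is one molecule, `CC[S:5]([CH2:4][CH3:1])=[N:7]C(=O)c1ccc(Br)cc1`. Only one of its ethyl groups takes part in the change. In that group C4 is the methylene carbon bonded to S5, C1 is the methyl carbon bonded to C4, and H1 is one of the three hydrogens on C1. No carbon substituent stands on C1 or C4 beyond each other. The carbonyl carbon of the benzoyl group is bonded directly to N7, the atom that receives H1.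

The right side holds two molecules. One is ethene, `[CH2:1]=[CH2:4]`, built from C1 and C4 with their remaining hydrogens. The other is the sulfenamide `CCSNC(=O)c1ccc(Br)cc1`, with a single bond between its sulfur and nitrogen where the left side draws a double one.

New on the product side is H1-N7. Gone from it are H1-C1 and C4-S5. C1-C4, a single bond on the left, rises to a double bond in ethene.

Both reaction energies are differences between the separate, relaxed molecules of the two sides, product side less reactant side; geometries, harmonic frequencies and energies are all computed at B3LYP-D3(BJ)/def2-SVP in the gas phase; the class is one in which one molecule becomes two. A correction of -2.7 kcal/mol leads from this step's reaction energy of 2.7 kcal/mol in electronic energy to 0.0 kcal/mol with zero-point energy. Splitting one molecule into two turns some vibrations into free motion; each vibration holds zero-point energy even at absolute zero, and the product side carries less of that energy: the shortfall is the correction. Over 8,900 computed steps of every class in which one molecule becomes two (up to 27 non-hydrogen atoms), -3.7 kcal/mol is the median correction, and from -5.0 kcal/mol to -2.4 kcal/mol lie four in five; for any such step of a class not counted here the rule by the count of molecules says: take 3.7 kcal/mol off its electronic reaction energy; margin 1.3 kcal/mol. Taken by itself, this class has 95 counted steps with a median correction of -2.6 kcal/mol, and -3.0 kcal/mol to -2.3 kcal/mol holds four in five; the step told here stands inside that range. On a further step of the class the estimate of the reaction energy with zero-point energy is its electronic reaction energy less 2.6 kcal/mol, with a margin of 0.4 kcal/mol, and at least four in five of the counted corrections lie that near the median; the margins told here describe the correction's spread, not the reaction energy's accuracy. Here the rule by the count of molecules yields -1.0 kcal/mol and the calculation 0.0 kcal/mol: a gap of 1.0 kcal/mol, inside that rule's margin of 1.3 kcal/mol. The class's rule on this step: 2.7 kcal/mol less 2.6 kcal/mol gives 0.1 kcal/mol, which lies 0.1 kcal/mol from the computed 0.0 kcal/mol, inside the class's margin of 0.4 kcal/mol; on this step the class's rule is the closer of the two.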